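`Br[C:3]([CH:8]=[CH2:1])=[CH2:4].COC(OC)[CH:9]=[O:5]`

You asked me this: what happens to the barrier of this ring closure when the group on the aldehyde carbon C9 is changed from acetoxymethyl to dimethoxymethyl?

Let us begin with the drawing. The diene is `[CH2:1]=[CH:8][C:3](=[CH2:4])Br`, with bromine on its inner carbon C3, and its two ends are C4 and C1. The dimethoxymethyl member brings the aldehyde `COC(C=O)OC` to it, and the acetoxymethyl member brings the aldehyde `CC(=O)OCC=O`. Written out with atom labels, the dimethoxymethyl reaction is `Br[C:3]([CH:8]=[CH2:1])=[CH2:4].COC(OC)[CH:9]=[O:5]>>COC(OC)[C@@H:9]1[CH2:4][C:3](Br)=[CH:8][CH2:1][O:5]1`. Two bonds form, C4-C9 and C1-O5, and a ring of six atoms closes through O5, C9, C4, C3, C8 and C1. C9-O5, C1-C8 and C3-C4 drop to single bonds, and C3-C8 rises to a double bond in the product, where the bromine stays on C3.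

The varied group stands directly on C9, an atom that gains a new bond. In the dimethoxymethyl member, the carbon attached to C9 carries two methoxy oxygens. In the acetoxymethyl member, the carbon attached to C9 is a methylene with one ester oxygen, and the ester's carbonyl stands one atom beyond that oxygen.

What could one say before any calculation? The forecaster thought this diene was not strongly electron-rich. The forecaster reasoned that the barrier should then hang on how electrophilic C9 is. It argued that two oxygens on the carbon next to C9 should pull harder on C9 than the one oxygen of the acetoxymethyl group. It expected the branched dimethoxymethyl carbon to bring some cost of its own. The forecaster judged that the pull of the two oxygens would outweigh that cost. The forecaster concluded that the dimethoxymethyl member would have the lower barrier. It guessed a figure for the gap as well.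

Here the level is ωB97M-V/def2-TZVP//B3LYP-D3(BJ)/def2-SVP in the gas phase, energies are told in electronic energy and a barrier is measured from the separated molecules, save where something else is named. On the direction of the effect, the blind forecast that the dimethoxymethyl member would have the lower barrier holds: the barrier in electronic energy above the separated molecules at ωB97M-V/def2-TZVP//B3LYP-D3(BJ)/def2-SVP in the gas phase for the acetoxymethyl member, 22.9 kcal/mol, is higher than that for the dimethoxymethyl member, 20.6 kcal/mol. The blind forecast of 1.5 kcal/mol for the gap by which the dimethoxymethyl member would lie below the other, both barriers taken in electronic energy above the separated molecules at ωB97M-V/def2-TZVP//B3LYP-D3(BJ)/def2-SVP in the gas phase, came out 0.8 kcal/mol too small, which counts as a hit. From one member to the other, the barrier in electronic energy above the separated molecules at ωB97M-V/def2-TZVP//B3LYP-D3(BJ)/def2-SVP in the gas phase of the dimethoxymethyl member lies 2.3 kcal/mol below that of the acetoxymethyl member.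

Turn now to the transition states, one member at a time. The dimethoxymethyl transition state is endo, and its reacting atoms form a ring of six. The acetoxymethyl transition state is endo too, with a ring of six reacting atoms as well. The varied group stands on C9. The bond to ask about now is C4-C9, the one that reaches C9 directly, and then C1-O5, the one that closes the ring at the carbonyl oxygen. By bond order is meant the Wiberg bond order in the IAO basis, by charge the IAO charge, at B3LYP-D3(BJ)/def2-SVP. At these bonds and their end atoms, the two members are about the same in the C4-C9 distance, the C1-O5 distance, the charge on C4, the charge on C1, the charge on C9 and the charge on O5, all at the transition state. Along the path, the transition state is central in both members.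

As for where the step ends, the reaction energy in electronic energy between the separate, relaxed molecules of the two sides at ωB97M-V/def2-TZVP//B3LYP-D3(BJ)/def2-SVP in the gas phase for the dimethoxymethyl member, -32.7 kcal/mol, is lower than that for the acetoxymethyl member, -29.3 kcal/mol. Finally, the barrier in electronic energy above the separated molecules at B3LYP-D3(BJ)/def2-SVP in the gas phase for the acetoxymethyl member, 17.0 kcal/mol, is higher than that for the dimethoxymethyl member, 14.9 kcal/mol.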